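How far does the barrier of this step depend on the level of theory, for `CC(=O)/[CH:3]=[N+:9](/C)[O-:7].Cl[C:2]#[CH:4]>>CC(=O)[C@H:3]1[N:9](C)[O:7][C:2](Cl)=[CH:4]1`?

Begin with the bonds. Two have to form, C3-C4 and O7-C2, and none has to break. C3-N9 drops to a single bond, and C4-C2, a triple bond on the left, ends as a double bond. Now read the left side atom by atom. C3 carries a hydrogen and the acetyl group and is double-bonded to N9. N9 carries the methyl group and O7, with the formal positive charge on N9 and the formal negative charge on O7. In the other molecule, C2 carries the chlorine and C4 carries a hydrogen, and both keep them on the right side. There C3, N9, O7, C2 and C4 stand in one ring of five atoms.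

The step drawn here, read from left to right, is a 1,3-dipolar cycloaddition of a nitrone to an alkyne.

At the saddle point the reacting atoms form a ring of five atoms, and the arrangement is s-trans: the oxygen of the carbonyl group on C3 lies on the side of its bond to C3 away from the double bond C3-N9. That saddle point and the minima on both sides were optimised at B3LYP-D3(BJ)/def2-SVP in the gas phase. Every other level in this answer is a single point on those geometries.

Two questions are open. How high is the saddle point above the separated molecules? And what number does each level give for it?

Begin with the level of the geometries. Here the level is B3LYP-D3(BJ)/def2-SVP in the gas phase, energies are told in electronic energy and a barrier is measured from the separated molecules, save where something else is named. In the calculation the step has a barrier that comes to 8.6 kcal/mol above the separated molecules, in electronic energy at B3LYP-D3(BJ)/def2-SVP in the gas phase. Between its two ends the calculation yields a reaction energy that comes to -51.1 kcal/mol between the separate, relaxed molecules of the two sides, in electronic energy at B3LYP-D3(BJ)/def2-SVP in the gas phase.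

The next level keeps the basis set: B3LYP/def2-SVP. The step now shows a barrier that comes to 15.9 kcal/mol above the separated molecules, in electronic energy at B3LYP/def2-SVP//B3LYP-D3(BJ)/def2-SVP in the gas phase. For the two ends there is a reaction energy that comes to -44.8 kcal/mol between the separate, relaxed molecules of the two sides, in electronic energy at B3LYP/def2-SVP//B3LYP-D3(BJ)/def2-SVP in the gas phase. In electronic energy in the gas phase, the change from B3LYP-D3(BJ)/def2-SVP to B3LYP/def2-SVP//B3LYP-D3(BJ)/def2-SVP raises the barrier, counted from the separated molecules, by 7.3 kcal/mol.

Then change the basis set alone, with B3LYP-D3(BJ)/def2-TZVP. The computed step has a barrier that comes to 12.0 kcal/mol above the separated molecules, in electronic energy at B3LYP-D3(BJ)/def2-TZVP//B3LYP-D3(BJ)/def2-SVP in the gas phase. Its two ends stand apart by a reaction energy that comes to -45.6 kcal/mol between the separate, relaxed molecules of the two sides, in electronic energy at B3LYP-D3(BJ)/def2-TZVP//B3LYP-D3(BJ)/def2-SVP in the gas phase. In electronic energy in the gas phase, the change from B3LYP-D3(BJ)/def2-SVP to B3LYP-D3(BJ)/def2-TZVP//B3LYP-D3(BJ)/def2-SVP raises the barrier, counted from the separated molecules, by 3.4 kcal/mol.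

Two further levels share that basis set. Take PBE0-D3(BJ)/def2-TZVP next. The calculation offers a barrier that comes to 10.2 kcal/mol above the separated molecules, in electronic energy at PBE0-D3(BJ)/def2-TZVP//B3LYP-D3(BJ)/def2-SVP in the gas phase, and for the ends a reaction energy that comes to -54.5 kcal/mol between the separate, relaxed molecules of the two sides, in electronic energy at PBE0-D3(BJ)/def2-TZVP//B3LYP-D3(BJ)/def2-SVP in the gas phase. In electronic energy in the gas phase, the change from B3LYP-D3(BJ)/def2-SVP to PBE0-D3(BJ)/def2-TZVP//B3LYP-D3(BJ)/def2-SVP raises the barrier, counted from the separated molecules, by 1.6 kcal/mol.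

Now comes ωB97M-V/def2-TZVP. Here we read a barrier that comes to 11.6 kcal/mol above the separated molecules, in electronic energy at ωB97M-V/def2-TZVP//B3LYP-D3(BJ)/def2-SVP in the gas phase, and for the ends a reaction energy that comes to -55.1 kcal/mol between the separate, relaxed molecules of the two sides, in electronic energy at ωB97M-V/def2-TZVP//B3LYP-D3(BJ)/def2-SVP in the gas phase. In electronic energy in the gas phase, the change from B3LYP-D3(BJ)/def2-SVP to ωB97M-V/def2-TZVP//B3LYP-D3(BJ)/def2-SVP raises the barrier, counted from the separated molecules, by 3.0 kcal/mol.

The last level has a basis set of its own. The step there has a barrier that comes to 12.6 kcal/mol above the separated molecules, in electronic energy at ωB97X-D/6-311+G(d,p)//B3LYP-D3(BJ)/def2-SVP in the gas phase, and for the ends a reaction energy that comes to -53.5 kcal/mol between the separate, relaxed molecules of the two sides, in electronic energy at ωB97X-D/6-311+G(d,p)//B3LYP-D3(BJ)/def2-SVP in the gas phase. In electronic energy in the gas phase, the change from B3LYP-D3(BJ)/def2-SVP to ωB97X-D/6-311+G(d,p)//B3LYP-D3(BJ)/def2-SVP raises the barrier, counted from the separated molecules, by 4.0 kcal/mol.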